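Start with what hangs on the reacting atoms in `Cl[C:2]([O:4][CH2:7][C:8]#[CH:6])=[CH2:9]>>Cl[C:2](=[O:4])[CH2:9][CH:6]=[C:8]=[CH2:7]`. As drawn, from left to right, this step is a propargyl Claisen-type [3,3]-sigmatropic rearrangement to an allene. The starting material carries a chlorine and the ether oxygen O4 on C2, and C2 is double-bonded to the methylene end C9. O4 is bonded to the methylene carbon C7, which is joined to C8 of a carbon-carbon triple bond whose other end, C6, bears one hydrogen. The two ends of this chain, C9 and C6, are joined as the new C9-C6 bond forms, and O4-C7 breaks. At the saddle point the reacting atoms form a ring of six atoms. C2-O4 rises to a double bond, C9-C2 drops to a single bond, C7-C8 rises to a double bond and C8-C6 drops to a double bond. The product is an acid chloride at C2, with C9 now a methylene link to C6, and C6, C8 and C7 make up the allene.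

Measured from the reactant at its lowest located minimum, the two barriers share one level, B3LYP-D3(BJ)/def2-SVP in the gas phase, which also gave geometries and harmonic frequencies; in this class one molecule passes through the saddle point. Vibrations keep half a quantum each even at absolute zero: the zero-point energy; its change on the way to the saddle point goes into the barrier. With zero-point energy the barrier of this step reads 19.0 kcal/mol, in electronic energy 20.5 kcal/mol: they differ by the correction, -1.5 kcal/mol. Counted over 195 of the class's steps, the correction has a median of -1.8 kcal/mol; the middle four fifths reach from -2.1 kcal/mol to -1.1 kcal/mol; the step told here lies inside that range. An estimate for a further step of the class: its electronic barrier with 1.8 kcal/mol taken off, give or take 0.7 kcal/mol; at least four counted steps in five bear that out. The rule's answer for this step is 18.7 kcal/mol, the calculated barrier 19.0 kcal/mol; they part by 0.3 kcal/mol: inside the margin.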